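Notes to self on the closure of `C=[C:3]([NH2:1])/[C:6](N)=[CH:5]\C` to `C=C1[NH2+][C@@H](C)[C-]1N`. The forecaster could see the two drawn structures, the list of bonds that change, and the method and medium. It could see no energy, no length and no bond order from the calculation.

What the drawings say. N1 is the amino nitrogen on C3. C3 is bonded to C6, and C6 is double-bonded to C5, which carries the methyl group. The N1-C5 bond forms, so a ring of four atoms closes: N1, C3, C6, C5. In the product N1 is drawn with a positive formal charge and C6 with a negative one. C6 keeps its own amino group, and C3 keeps its methylene group outside the ring. No hydrogen moves.

Now the forecast. The forecaster reasoned that closing so small a ring should be costly. It thought that C5 would have no appetite for a nucleophile, since C5 should be the richer end of an amine-bearing double bond. The forecaster argued that the charge-separated product should sit very high in energy without a medium around it. It expected the amino group on C6 to make the negative charge worse. The only relief it expected was some spreading of that charge through C3 toward the methylene group. From a product so high the forecaster inferred that the transition state should look like the product. It pictured a new bond that would be clearly longer than a finished carbon-nitrogen single bond. On the same grounds it expected a very large barrier.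

Then the calculation. For the path as a whole, the path has a single stage. The saddle point has a single imaginary frequency of 643i cm-1, and its reacting atoms make the ring of four. The geometry there shows N1-C5 at 1.81 Å at the transition state; for reference, the calculation gives N1-C5 at 1.54 Å at the product end of the path.

Before any electronic detail, a convention to remember: the bond orders are of Wiberg's kind, in the IAO basis and the charges are IAO charges, at B3LYP-D3(BJ)/def2-SVP. The calculation gives an N1-C5 bond order of 0.62 at the transition state, and N1-C5 has covered 70% of the way to its product bond order. The two ring carbon-carbon bonds come out with a C6-C5 bond order of 1.16 and a C6-C3 bond order of 1.30. Charges next. The calculation puts a charge of -0.48 e on N1 at the reactant end of the path and a charge of -0.22 e on C5. At the saddle point it puts a charge of -0.31 e on N1 at the transition state and a charge of 0.05 e on C5.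

Energies need their convention too: barriers are counted from the minimum at the reactant end of the path; unless something else is named they are given in electronic energy, in the gas phase, at ωB97M-V/def2-TZVP//B3LYP-D3(BJ)/def2-SVP. The calculation gives a barrier of 71.1 kcal/mol in electronic energy above the minimum at the reactant end of the path at ωB97M-V/def2-TZVP//B3LYP-D3(BJ)/def2-SVP in the gas phase. For the product side it gives a reaction energy of 60.4 kcal/mol in electronic energy between the minima at the two ends of the path at ωB97M-V/def2-TZVP//B3LYP-D3(BJ)/def2-SVP in the gas phase.

Verdicts, item by item. On where the saddle point lies along the path: the blind forecast that the transition state would be late holds: the transition state is late. On the new bond: the blind forecast of 1.80 Å for N1-C5 at the transition state came out 0.01 Å too short, which counts as a hit. On the energy: the blind forecast of 55.0 kcal/mol for the barrier in electronic energy above the minimum at the reactant end of the path at ωB97M-V/def2-TZVP//B3LYP-D3(BJ)/def2-SVP in the gas phase came out 16.1 kcal/mol too low.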